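Let us begin with what the forecaster could see, and what it could not. It had the structures, the bonds that change, the level and the medium, and it saw no number of the calculation. You are in the same seat now, so look at the step as drawn: `c1ccc([N-:7][N+:4]#[CH:2])cc1.COC(=O)O[CH:9]=[CH2:5]>>COC(=O)O[C@@H:9]1[CH:2]=[N:4][N:7](c2ccccc2)[CH2:5]1`. The step drawn here, read from left to right, is a 1,3-dipolar cycloaddition of a nitrile imine to an alkene. Partner A is `[CH:2]#[N+:4][N-:7]c1ccccc1`, which bears C2, N4 and N7, and partner B is `[CH2:5]=[CH:9]OC(=O)OC`, which bears C5 and C9.

What can you read off the drawing? C2 carries one hydrogen, N7 carries the phenyl group, C9 carries the oxygen of the carbonate group, and C5 is the methylene end of the alkene. Two bonds form, C2-C9 and N7-C5, while C9-C5 drops to a single bond and C2-N4 drops from a triple to a double bond. In the drawn product a ring of five atoms closes through C9, C2, N4, N7 and C5.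

What would a chemist with only this drawing reason? The forecaster reasoned that the largest donor coefficient of the alkene would sit on C5. It also thought that the most electrophilic site of the dipole would be C2. The forecaster concluded that joining C2 to C9 would be the mismatched pairing electronically. The barrier, in the forecaster's view, would combine a low intrinsic electronic cost with the entropic penalty of bimolecular association and a penalty for that mismatch.

And the lengths? The forecaster argued that the carbon end of the dipole would be the more reactive end, so C2-C9 should be the more advanced bond and N7-C5 should trail it. How far along the path should the saddle point lie? The forecaster expected an early transition state because it judged the dipole reactive and the alkene electron-rich.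

Now turn to the calculation. The path runs in one stage, and the saddle point has a single imaginary frequency of 380i cm-1. How long are the new contacts there? The optimised structure has C2-C9 measuring 2.25 Å at the transition state. The forecast of 2.20 Å for C2-C9 proved 0.05 Å too short, which counts as a hit. At the other end of the dipole you find N7-C5 measuring 2.43 Å. The forecast of 2.55 Å for N7-C5 proved 0.12 Å too long, which counts as a hit. Where do these two bonds arrive? The path ends with C2-C9 measuring 1.51 Å at the product end of the path and N7-C5 measuring 1.46 Å. Now watch the motion at the saddle point: of the stretching of the two forming bonds in the imaginary mode, C2-C9 makes up 78%, and of the stretching of the two forming bonds in the imaginary mode, N7-C5 makes up 22%.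

Next, the electrons. Charges are IAO charges and bond orders are Wiberg bond orders in the IAO basis, at B3LYP-D3(BJ)/def2-SVP. What do the new bonds look like at the saddle point? You read C2-C9 with a bond order of 0.28 at the transition state and N7-C5 with a bond order of 0.21. The bonds of the two partners stand at C2-N4 with a bond order of 2.11, C9-C5 with a bond order of 1.65 and N4-N7 with a bond order of 1.42. How far is that along the way? C2-C9 stands at 28% of its change in bond order, and N7-C5 stands at 21% of its change in bond order. The two forming bonds have made 25% of their change in bond order on average, and the calculation assigns a synchronicity of 0.87 at the transition state. The blind forecast that the transition state would be early holds: this is an early transition state.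

That leaves the energy, so you need the convention behind it. Unless something else is named, barriers are counted from the separated molecules and given in free energy (harmonic, 1 M), in the gas phase, at ωB97M-V/def2-TZVP//B3LYP-D3(BJ)/def2-SVP. For the whole step the calculation gives a -51.3 kcal/mol reaction energy at ωB97M-V/def2-TZVP//B3LYP-D3(BJ)/def2-SVP in the gas phase, in free energy (harmonic, 1 M), between the separate, relaxed molecules of the two sides. And how high is the climb to the saddle point? The barrier in free energy (harmonic, 1 M) above the separated molecules in the gas phase, always with the saddle point and the minima on both sides as optimised at B3LYP-D3(BJ)/def2-SVP, comes to 15.0 kcal/mol at B3LYP-D3(BJ)/def2-SVP, 13.4 kcal/mol at B3LYP-D3(BJ)/6-31G(d), 18.3 kcal/mol at ωB97X-D/6-311+G(d,p), 18.0 kcal/mol at ωB97X-D/def2-SVP and 18.5 kcal/mol at ωB97M-V/def2-TZVP. The blind forecast of 26.0 kcal/mol for the barrier in free energy (harmonic, 1 M) above the separated molecules at ωB97M-V/def2-TZVP//B3LYP-D3(BJ)/def2-SVP in the gas phase proved 7.5 kcal/mol too high.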